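`CC(C)[C:10]([C:3](C)=[O:2])=[C:9]=[O:4].CO[C:8]#[CH:7]>>CO[c:8]1[c:9](=[O:4])[c:10](C(C)C)[c:3](C)[o:2][cH:7]1`

`CC(C)[C:10]([C:3](C)=[O:2])=[C:9]=[O:4].C[C:8]#[CH:7]>>CC(C)[c:10]1[c:3](C)[o:2][cH:7][c:8](C)[c:9]1=[O:4]`

The two reactions shown share their class: either one, taken from left to right as drawn, is a [4+2] cycloaddition of an alpha-oxoketene with an alkyne to a 4H-pyran-4-one.

The single change between the two structures is the group on C8: a methoxy group in the methoxy member, a methyl group in the methyl member. The left-hand side of each reaction holds two molecules: the same alpha-oxoketene, in which C9 is the ketene carbon bonded to O4 and C10 and O2 is the carbonyl oxygen on C3, and a terminal alkyne with hydrogen on C7 and the changed group on C8. The right-hand side holds one molecule, a six-membered ring running O2, C3, C10, C9, C8, C7, with O4 as the carbonyl oxygen on C9. Two bonds form in both members: O2-C7 and C9-C8 are present on the right and absent on the left. No pair of bonded atoms is separated, so no bond breaks outright. Among the bonds present on both sides, O2-C3 drops to a single bond, C10-C9 drops to a single bond, C3-C10 rises to a double bond, and C7-C8 drops from a triple to a double bond. The changed group sits on C8 on both sides, an atom whose bonds change: on the left an alkyne carbon, on the right a ring carbon bonded to C7 and, by a new bond, to C9. The atom attached to C8 is oxygen in the methoxy member and carbon in the methyl member.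

What is compared throughout is the electronic reaction energy at B3LYP-D3(BJ)/def2-SVP; which member has the lower, that is the more negative, reaction energy is said only for differences above 1.0 kcal/mol; the four numbers rest on the structures optimised in the gas phase; a reaction energy is, for both members, the difference between the separate, relaxed molecules of the two sides, left-hand side subtracted from right-hand side. For the reaction energy in the gas phase the calculation returns -66.0 kcal/mol for the methoxy member and -62.3 kcal/mol for the methyl member: a difference of 3.7 kcal/mol, and the methoxy member lies lower. In a conductor-like polarizable continuum model of acetonitrile the methoxy member shows a reaction energy of -65.8 kcal/mol, the methyl member one of -60.4 kcal/mol, so that the methoxy member lies 5.4 kcal/mol lower. On paper, the methyl member's reaction forwards and the methoxy member's backwards add up to an exchange, whose energy is the methyl member's reaction energy less the methoxy member's. Putting the conductor-like model of acetonitrile in place of the gas phase shifts the methoxy member's reaction energy by +0.2 kcal/mol and the methyl member's by +1.9 kcal/mol; the difference reads +3.7 kcal/mol in the gas phase and +5.4 kcal/mol in the conductor-like model of acetonitrile and so changes by 1.7 kcal/mol. For 333 pairs from 229 reactions of the class, by size, reaction energies shift by 0.9 kcal/mol in the median and differences change by 0.4 kcal/mol; eight in ten differences change by no more than 1.1 kcal/mol; of 217 pairs with a lower member in the gas phase, that member is still the lower in the conductor-like model of acetonitrile in 196, the other one in 1, and the call is too close in 20; this pair is part of that count. For a pair of the class that was not counted, carry the difference in the gas phase over unchanged; eight times out of ten the difference in the conductor-like model of acetonitrile lies within 1.1 kcal/mol of that; of the 217 ranked pairs the ranking survives in 196; one reaction energy alone shifts by 0.9 kcal/mol in the median, at least double the 0.4 kcal/mol of a difference; the accuracy of the continuum model is not what these counts test. This pair's own difference changes by 1.7 kcal/mol between the two settings, outside the rule's 1.1 kcal/mol; the methoxy member stays the lower member, in the gas phase and in the conductor-like model of acetonitrile.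

How often such an estimate holds was counted on some computed cases of the class; for further cases it may hold less often.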